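Good, let us start with the drawing, and I want you to read it atom by atom. In the first partner, `COCc1cccc[n:9]1`, the reacting atom is N9, the one nitrogen of the ring. N9 carries no hydrogen and no formal charge. One of the two ring carbons next to N9 bears a methoxymethyl group, and the other bears a hydrogen. The ring of this partner has six atoms. In the second partner, `COC(=O)[CH2:4][Br:3]`, the reacting atom is C4, a methylene carbon. You see four atoms on C4: two hydrogens, Br3, and the carbonyl carbon of a methyl ester.

Now put both sides next to each other: `COCc1cccc[n:9]1.COC(=O)[CH2:4][Br:3]>>COCc1cccc[n+:9]1[CH2:4]C(=O)OC.[Br-:3]`. Compare the left side with the right, and you can name the two bonds that change. N9-C4 forms. C4-Br3 breaks. On the right, N9 carries a formal positive charge, Br3 stands alone as the anion `[Br-]`, and the two charges cancel. C4 now links N9 to the carbonyl carbon of the ester group. The methoxymethyl group and the ester group are the same on both sides of the arrow.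

The step drawn here, read from left to right, is a Menshutkin-type alkylation of an azine at nitrogen by an alkyl halide.

The atoms to hold in mind are N9, C4 and Br3. Heights and positions along the path belong to the calculation, and its terms come now. In what follows, the level is B3LYP-D3(BJ)/ma-def2-SVP (with p functions on hydrogen) in a conductor-like polarizable continuum model of acetonitrile and the energies are given in electronic energy, unless something else is named; a barrier is counted from the complex of the two partners; the geometries were optimised in that medium too. The bond orders are of Wiberg's kind, in the IAO basis and the charges are IAO charges. The path runs in one stage.

Where does the transition state lie? The transition state comes at 44% of the stretch of the path in which the bonds change. And how high is it? The calculation finds a 12.1 kcal/mol barrier in electronic energy above the complex of the two partners at B3LYP-D3(BJ)/ma-def2-SVP (with p functions on hydrogen) in a conductor-like polarizable continuum model of acetonitrile. Beside that barrier stands an 18.3 kcal/mol barrier in electronic energy above the complex of the two partners at ωB97M-V/def2-TZVP//B3LYP-D3(BJ)/ma-def2-SVP (with p functions on hydrogen) in a conductor-like polarizable continuum model of acetonitrile. How far have the bond changes come there? Judged by how far the bond changes have come at the transition state, 41% on average (under 40% early, over 60% late), the transition state is central; the per cent of the stretch says where it lies on the way, which is another measure.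

Now keep your eyes on C4, the atom that N9 and Br3 share. At 49% of the stretch of the path in which the bonds change the electronic energy at B3LYP-D3(BJ)/ma-def2-SVP (with p functions on hydrogen) in a conductor-like polarizable continuum model of acetonitrile is 11.9 kcal/mol above the complex of the two partners, with N9-C4 at 2.09 Å (bond order 0.39), C4-Br3 at 2.48 Å (0.44).

Stay with the same three atoms, N9, C4 and Br3, and read them again. At 96% of that stretch the energy is -9.2 kcal/mol, with N9-C4 at 1.61 Å (bond order 0.86), C4-Br3 at 2.91 Å (0.05). At 96% of that stretch the path is not yet at its end: the energy there lies 13.0 kcal/mol above the minimum at the product end of the path. In the calculation the step has a reaction energy in electronic energy between the minima at the two ends of the path at B3LYP-D3(BJ)/ma-def2-SVP (with p functions on hydrogen) in a conductor-like polarizable continuum model of acetonitrile that comes to -22.2 kcal/mol.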